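Question: for the fragmentation `C[C@H:6]([CH2:9][CH:8]=O)[CH2:2]N>>C[CH:6]=[CH2:9].N[CH2:2][CH:8]=O`, what would one forecast from the structures alone for the barrier, for the lengths of C2-C8 and C9-C8 at the transition state and for the position of that transition state, and what does the calculation give?

The forecaster thought at once of a thermal rearrangement over four centres joined to a fragmentation. The structures as drawn show what has to happen. In `C[C@H:6]([CH2:9][CH:8]=O)[CH2:2]N` the aminomethyl carbon C2 and the methylene carbon C9 are both bonded to the methine carbon C6, and C9 carries the aldehyde carbon C8. C6-C2 breaks, C9-C8 breaks and C2-C8 forms. C6-C9 rises to a double bond. The products are `[CH2:9]=[CH:6]C` and `N[CH2:2][CH:8]=O`. The reacting atoms C2, C6, C9 and C8 form a ring of four atoms at the transition state.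

The forecaster reasoned that such a migration of an alkyl carbon with loss of sigma bonds has no easy orbital route, so the barrier should be high. It reasoned that the groups would give only some help. The carbonyl oxygen on C8 was expected to take up negative charge as C9-C8 stretches, which should ease the attachment of C2 to C8. The methyl group on C6 was expected to support the coming double bond and any positive charge on C6. The amino group on C2 was thought to ease the stretching of C6-C2 by donating toward C2. The forecaster argued that two sigma bonds are traded for one sigma and one pi bond, so the breaking bonds should be well stretched at the saddle point and the forming bond should still be long. The transition state was guessed to be central.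

Now the computed geometry, beginning with the forming bond. The optimised saddle point has a C2-C8 distance of 1.88 Å at the transition state, against a C2-C8 distance of 1.51 Å at the product end of the path. For this contact, the blind forecast of 2.20 Å for C2-C8 at the transition state was 0.32 Å too long. The bond between the methylene and the aldehyde carbon starts from a C9-C8 distance of 1.51 Å at the reactant end of the path and stands at a C9-C8 distance of 1.64 Å at the transition state. The forecast of 2.10 Å for C9-C8 was 0.46 Å too long. The third bond of the ring goes from a C6-C2 distance of 1.54 Å at the reactant end of the path to a C6-C2 distance of 2.30 Å at the transition state.

How far has each bond come? A convention is needed here: by bond order is meant the Wiberg bond order in the IAO basis, by charge the IAO charge, at B3LYP-D3(BJ)/def2-SVP. In that measure C6-C2 has made 75% of its change in bond order at the transition state, C2-C8 has made 59% of its change in bond order, and C9-C8 has made 26% of its change in bond order. As for the sequence, along the path C6-C2 changes before C9-C8, and along the path C2-C8 changes before C9-C8. The ring bond C6-C9 shows a C6-C9 bond order of 1.17 at the transition state. On average the three forming and breaking bonds stand at 53% of their change in bond order. On the position of the saddle point, the blind forecast that the transition state would be central holds: this is a central transition state.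

What remains is the height of the climb. The convention for energies: unless something else is named, an energy here is an electronic energy at ωB97M-V/def2-TZVP on geometries from B3LYP-D3(BJ)/def2-SVP in the gas phase, and a barrier is counted from the minimum at the reactant end of the path. Between its two ends the step has a reaction energy of 21.7 kcal/mol in electronic energy between the minima at the two ends of the path at ωB97M-V/def2-TZVP//B3LYP-D3(BJ)/def2-SVP in the gas phase. The calculation finds a barrier in electronic energy above the minimum at the reactant end of the path at ωB97M-V/def2-TZVP//B3LYP-D3(BJ)/def2-SVP in the gas phase that comes to 88.6 kcal/mol. Set against that number, the blind forecast of 68.0 kcal/mol for the barrier in electronic energy above the minimum at the reactant end of the path at ωB97M-V/def2-TZVP//B3LYP-D3(BJ)/def2-SVP in the gas phase was 20.6 kcal/mol too low.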